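On seeing `CC(C)C[C:5](=O)[O:1]/[CH:4]=[CH:8]\[CH:3]=[N:2]\C>>CC(C)C[C:5](=O)[N:2](C)/[CH:3]=[CH:8]\[CH:4]=[O:1]`, the forecaster pictured the acyl carbon C5 migrating from the enol oxygen O1 to the imine nitrogen N2 along the three-carbon chain. As drawn, from left to right, this step is a 1,5-shift of an acyl group from oxygen to nitrogen.

Reading the drawing for myself, so I can rebuild this later: on the left, O1 carries the acyl group and is bonded to C4, C4 is double-bonded to C8, C8 is bonded to C3, and C3 is double-bonded to N2, which carries a methyl group. Three carbons, C4, C8 and C3, lie on the route between O1 and N2. C5 bears its carbonyl oxygen and an isobutyl group, and neither of those changes. On the right, N2 carries the acyl group and the methyl group, and O1 is the aldehyde oxygen on C4. So N2-C5 forms and O1-C5 breaks. C3-C8 rises to a double bond and C4-O1 rises to a double bond, while N2-C3 drops to a single bond and C8-C4 drops to a single bond.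

Now the reasoning that led to the barrier guess. The forecaster judged the nitrogen a moderate nucleophile and the ester carbonyl a moderate electrophile. The forecaster argued that the methyl on N2 would raise that nucleophilicity slightly. The forecaster thought the cis chain already placed N2 near C5, so the approach should need little effort. It reasoned that the cost would lie elsewhere: a trigonal carbon would have to turn partly tetrahedral while the conjugated chain would be disrupted. The forecaster inferred a single figure for the barrier from those points.

Then the look of the transition state. The forecaster expected a central structure, nearly symmetric in its bond changes. N2-C5 should stand somewhat longer than a full bond there, and O1-C5 should be stretched by a comparable amount. It guessed one length for each of the two.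

Now the calculation, item by item, each number with its verdict beside it. What follows is free energy (harmonic, 1 atm) at ωB97M-V/def2-TZVP on geometries from B3LYP-D3(BJ)/def2-SVP in the gas phase wherever nothing else is named, with each barrier counted from the reactant at its lowest located minimum. The calculation gives a barrier in free energy (harmonic, 1 atm) above the reactant at its lowest located minimum at ωB97M-V/def2-TZVP//B3LYP-D3(BJ)/def2-SVP in the gas phase that comes to 17.3 kcal/mol. The blind forecast of 27.0 kcal/mol for the barrier in free energy (harmonic, 1 atm) above the reactant at its lowest located minimum at ωB97M-V/def2-TZVP//B3LYP-D3(BJ)/def2-SVP in the gas phase lies 9.7 kcal/mol over the calculated value. For the step as a whole there is a reaction energy in free energy (harmonic, 1 atm) between the separate, relaxed molecules of the two sides at ωB97M-V/def2-TZVP//B3LYP-D3(BJ)/def2-SVP in the gas phase that comes to -3.6 kcal/mol.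

Next, the saddle point itself. It has a single imaginary frequency of 312i cm-1. Of the stretching of the two forming and breaking bonds in the imaginary mode, N2-C5 makes up 74%. For scale, the two ends of the path have O1-C5 at 1.39 Å at the reactant end of the path and N2-C5 at 1.42 Å at the product end of the path. The optimised structure has N2-C5 at 1.86 Å at the transition state. The forecast of 1.90 Å for N2-C5 is 0.04 Å longer than the calculated value and counts as a hit. On the oxygen side the saddle point has O1-C5 at 1.57 Å. The forecast of 1.80 Å for O1-C5 is 0.23 Å longer than the calculated value.

How far has each bond come? By bond order is meant the Wiberg bond order in the IAO basis, by charge the IAO charge, at B3LYP-D3(BJ)/def2-SVP. The two bonds that form and break carry a bond order of 0.45 for N2-C5 at the transition state and a bond order of 0.66 for O1-C5. Around the chain, the same structure has a bond order of 1.23 for C3-C8 and a bond order of 1.27 for C4-O1. Next come a bond order of 1.66 for N2-C3 and a bond order of 1.55 for C8-C4.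

A quick look at the three atoms at the heart of the shift. They start with -0.27 e on N2 at the reactant end of the path, -0.33 e on O1 and 0.54 e on C5. The saddle point has -0.18 e on N2 at the transition state, -0.36 e on O1 and 0.50 e on C5.

Back to the progress of the two main bonds. N2-C5 has made 43% of its change in bond order, and O1-C5 has made 32% of its change in bond order. On average the two forming and breaking bonds stand at 37% of their change in bond order. The blind forecast that the transition state would be central does not hold: this is an early transition state.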